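The imine `C/[CH:6]=[N:1]/C` has a methyl group on N1 and, across the double bond, a methyl group and a hydrogen on C6. The amine `C[CH2:9][NH:7]C` has three groups on N7: a methyl group, a hydrogen and an ethyl group, whose methylene end is C9. The reaction as drawn is `C/[N:1]=[CH:6]/C.C[NH:7][CH2:9]C>>C[N:1]([C@H:6](C)[NH:7]C)[CH2:9]C`.

Reading the two sides against each other, the ethyl group moves from N7 to N1, and N7 joins C6. Two bonds form, N7-C6 and C9-N1. One bond breaks, C9-N7. C6-N1 drops to a single bond. The hydrogen and the methyl group on N7 stay where they are drawn, and N1 keeps its methyl group, so N1 carries three carbon neighbours in the product: its methyl carbon, C6 and C9. At the transition state the reacting atoms form a ring of four atoms, made up of N1, C6, N7 and C9.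

Unless something else is named, an energy here is an electronic energy at B3LYP-D3(BJ)/def2-SVP in the gas phase, and a barrier is counted from the complex of the two partners. By bond order is meant the Wiberg bond order in the IAO basis. What are the distances around N7, C6 and C9 at a point on the climb? At 24% of the stretch of the path in which the bonds change the electronic energy at B3LYP-D3(BJ)/def2-SVP in the gas phase is 39.1 kcal/mol above the complex of the two partners, with N7-C6 at 1.83 Å (bond order 0.45), C9-N1 at 2.82 Å (0.01), C9-N7 at 1.48 Å (0.97).

Of the bonds N7-C6, C9-N1 and C9-N7, do they change together or one after the other? Along the path N7-C6 changes before C9-N1, and along the path N7-C6 changes before C9-N7. Bond by bond, N7-C6 is half changed at 26% of the stretch of the path in which the bonds change; C9-N7 is half changed at 67% of that stretch; C9-N1 is half changed at 75% of that stretch.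

Where does the transition state lie? The transition state comes at 70% of that stretch, and judged by how far the bond changes have come, the transition state is late.

Which bond has come further there? At the transition state, N7-C6 is further along than C9-N1, and at the transition state, C9-N7 is less advanced than N7-C6.

In how many stages does the path run? The path runs in one stage.

How high is the saddle point? The calculation finds a barrier of 73.5 kcal/mol in electronic energy above the complex of the two partners at B3LYP-D3(BJ)/def2-SVP in the gas phase, and beside it stands a barrier of 77.6 kcal/mol in electronic energy above the complex of the two partners at ωB97M-V/def2-TZVP//B3LYP-D3(BJ)/def2-SVP in the gas phase.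

The atom to look at now is C9, the methylene carbon of the ethyl group, bonded to N7 in the amine and to N1 in the product. What are its distances to these two nitrogens at the next point of the path? At 75% of the stretch of the path in which the bonds change the electronic energy at B3LYP-D3(BJ)/def2-SVP in the gas phase is 72.3 kcal/mol above the complex of the two partners, with N7-C6 at 1.46 Å (bond order 0.95), C9-N1 at 2.25 Å (0.49), C9-N7 at 2.12 Å (0.33).

At 75% of that stretch the path is not yet at its end: the energy there lies 80.2 kcal/mol above the minimum at the product end of the path. The whole step has a reaction energy in electronic energy between the minima at the two ends of the path at B3LYP-D3(BJ)/def2-SVP in the gas phase that comes to -7.9 kcal/mol.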